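The groups on the reacting atoms can be read directly from `CC(C)C[CH2:1][CH2:4][N+:8](C)(C)[O-:7]>>CC(C)C[CH:1]=[CH2:4].C[N:8](C)[OH:7]`. As drawn, from left to right, this step is a Cope elimination. The reactant `CC(C)C[CH2:1][CH2:4][N+:8](C)(C)[O-:7]` is an amine oxide. N8 bears two methyl groups, the chain carbon C4 and O7; N8 carries a formal positive charge and O7 a formal negative charge. C4 is a methylene carbon bonded to N8 and C1. C1 is a second methylene carbon, bearing H1, one further hydrogen and an isobutyl group. Along the bonds of the reactant, H1 and O7 are linked through C1, C4 and N8. H1 passes from C1 to O7: H1-O7 forms and H1-C1 breaks. C4-N8 also breaks, which divides the reactant into two product molecules. C1-C4 rises to a double bond in `[CH2:4]=[CH:1]CC(C)C`, a terminal alkene with the isobutyl group on C1. The other product, `C[N:8](C)[OH:7]`, is a hydroxylamine in which N8 and O7 are formally neutral and O7 bears the former H1. Barriers are told in electronic energy, at B3LYP-D3(BJ)/def2-SVP; every structure stays as optimised in the gas phase; a solvent model changes the energy alone; barriers are heights above the reactant at its lowest located minimum. For this step the calculation gives a barrier of 18.9 kcal/mol in the gas phase and of 22.3 kcal/mol in a conductor-like polarizable continuum model of toluene; the shift with the change of medium is +3.4 kcal/mol. Taking the 73 counted steps of the class together, a median shift of +2.4 kcal/mol is found, and a span of +1.4 kcal/mol to +3.0 kcal/mol for eight of ten; this step is one of the counted; it lies above that span. As for a further step of this class, add 2.4 kcal/mol to its barrier in the gas phase to estimate the one in the conductor-like model of toluene, the margin being 1.0 kcal/mol, the farthest that the span runs from its median; the margin is as wide as the shift scatters in the class and says nothing of a model's accuracy. This step's barrier by the rule is 18.9 kcal/mol plus 2.4 kcal/mol, which is 21.3 kcal/mol; computed in the conductor-like model of toluene, the barrier is 22.3 kcal/mol, a distance of 1.0 kcal/mol, inside the margin; with nothing added the gap would be 3.4 kcal/mol; a step past the span's end nearer the median may still be inside the margin, which goes by the longer side. This step's gas-phase barrier is better taken from ωB97M-V/def2-TZVP, which on the same geometries gives 28.8 kcal/mol.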